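`C[c:3]1[cH:1][cH:4]c[nH:6]1`

Let us start with the bonds: C4-H4 breaks and C1-H4 forms. H4 leaves one ring carbon and lands on its neighbour, and that is the whole of the atom traffic. We write the reactant as `C[c:3]1[cH:1][cH:4]c[nH:6]1`, a five-membered ring with a methyl group on C3 and the nitrogen N6 next to it. The product is `C[C+:3]1[CH2:1][C-:4]=C[NH:6]1`. As drawn, C1 now carries two hydrogens, C4 is left with a formal negative charge, and C3 bears a formal positive charge beside N6.

The saddle point and the minima on both sides of it are optimised at B3LYP-D3(BJ)/def2-SVP in the gas phase. We keep those structures and ask other levels for their energies on them. Here is what is open. How high is the climb for moving H4 from C4 to C1? What does leaving out the dispersion term do to that number? What do the two other levels with the triple-zeta basis do to it?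

Before any number goes on the board, we fix the convention: energies are given in electronic energy at B3LYP-D3(BJ)/def2-SVP in the gas phase, unless something else is named, and a barrier is counted from the minimum at the reactant end of the path.

We take the shifts in turn, beginning with the closest relative of the starting level. The calculation finds that, in electronic energy in the gas phase, the change from B3LYP-D3(BJ)/def2-SVP to B3LYP/def2-SVP//B3LYP-D3(BJ)/def2-SVP moves the barrier, counted from the minimum at the reactant end of the path, by 0.1 kcal/mol, which counts as about the same. Next on the board comes a change of both method and basis set, where, in electronic energy in the gas phase, the change from B3LYP-D3(BJ)/def2-SVP to M06-2X/def2-TZVP//B3LYP-D3(BJ)/def2-SVP lowers the barrier, counted from the minimum at the reactant end of the path, by 1.3 kcal/mol. For the third one we write that, in electronic energy in the gas phase, the change from B3LYP-D3(BJ)/def2-SVP to ωB97M-V/def2-TZVP//B3LYP-D3(BJ)/def2-SVP lowers the barrier, counted from the minimum at the reactant end of the path, by 2.3 kcal/mol.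

Now we put the barriers themselves under the shifts, in the same order of levels. For the transfer of H4, keeping the structures of the saddle point and of the minima on both sides as B3LYP-D3(BJ)/def2-SVP gave them, the barrier in electronic energy above the minimum at the reactant end of the path in the gas phase is 85.1 kcal/mol at B3LYP-D3(BJ)/def2-SVP, 85.0 kcal/mol at B3LYP/def2-SVP, 83.8 kcal/mol at M06-2X/def2-TZVP and 82.8 kcal/mol at ωB97M-V/def2-TZVP.

That leaves the other end of the path, the minimum that holds the charge-separated product. How does it stand against the reactant minimum? At the starting level we get a 77.4 kcal/mol reaction energy in electronic energy between the minima at the two ends of the path at B3LYP-D3(BJ)/def2-SVP in the gas phase. The dispersion-free single points return a 77.4 kcal/mol reaction energy in electronic energy between the minima at the two ends of the path at B3LYP/def2-SVP//B3LYP-D3(BJ)/def2-SVP in the gas phase. Then we note a 76.7 kcal/mol reaction energy in electronic energy between the minima at the two ends of the path at M06-2X/def2-TZVP//B3LYP-D3(BJ)/def2-SVP in the gas phase. The final entry on the board is a 74.6 kcal/mol reaction energy in electronic energy between the minima at the two ends of the path at ωB97M-V/def2-TZVP//B3LYP-D3(BJ)/def2-SVP in the gas phase.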